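On seeing `O[C:4](=[O:7])[CH2:5][N:6](O)[NH2:2]`, the forecaster thought of a fragmentation in which every change happens within a single ring of reacting atoms. What can be read off the drawing? O7 is the carbonyl oxygen on C4, C5 is the methylene carbon between C4 and N6, N6 carries a hydroxyl group and the terminal N2, and H2 sits on N2. The products are `O[C:4]([OH:7])=[CH2:5]` and `[H]/[N:2]=[N:6]\O`. To get there, O7-H2 forms, N2-H2 breaks and C5-N6 breaks. In the drawn structures C5-C4 rises to a double bond, N6-N2 rises to a double bond, and C4-O7 drops to a single bond.

How high should the climb be? The forecaster reasoned that handing the hydrogen from nitrogen to the carbonyl oxygen would be easy. It expected the main cost to lie in cutting the carbon-nitrogen bond, and it expected the new nitrogen-nitrogen double bond to pay part of that back. The forecaster argued that the hydroxyl group on the inner nitrogen would weaken the bond to carbon and would feed the developing double bond. The forecaster thought the product from the acid side was a poor tautomer, so the pull from the products should be weak. The forecaster concluded that the barrier should lie below that of ordinary fragmentations of this type.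

What should the saddle point look like? The forecaster pictured the hydrogen roughly midway between its two partners. It expected the carbon-nitrogen bond to be stretched in the same measure, and the transition state would then be central.

What has to be known now is the geometry. The reacting atoms form a ring of six atoms at the transition state. How long is the bond to carbon there? The optimised structures have C5-N6 at 1.46 Å at the reactant end of the path and C5-N6 at 2.45 Å at the transition state. On this distance, the forecast of 2.02 Å for C5-N6 came out 0.43 Å too short. Where is the hydrogen? It starts with N2-H2 at 1.02 Å at the reactant end of the path, and at the saddle point the calculation finds N2-H2 at 1.12 Å at the transition state and O7-H2 at 1.41 Å. The forecast of 1.30 Å for O7-H2 came out 0.11 Å too short, which counts as a hit.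

Lengths alone do not say how much bonding remains. For that a definition is needed: charges are IAO charges and bond orders are Wiberg bond orders in the IAO basis, at B3LYP-D3(BJ)/def2-SVP. By this count C5-N6 stands at 70% of its change in bond order at the transition state, while N2-H2 stands at 35% of its change in bond order and O7-H2 stands at 33% of its change in bond order. The carbon-nitrogen cleavage is thus further along than the hydrogen transfer, against the forecaster's guess that the two would advance in the same measure. As for the sequence, along the path C5-N6 changes before N2-H2, and along the path O7-H2 lags behind C5-N6. Is there a pause between these changes? In the calculation, along the path the bonds change in one stage. What happens to the carbon that is left? The computed values are a charge of -0.19 e on C5 at the reactant end of the path and a charge of -0.42 e on C5 at the transition state. Averaged over the ring's events, the three forming and breaking bonds have made 46% of their change in bond order on average. Regarding the place of the saddle point on the path, the blind forecast that the transition state would be central holds: the saddle point is central.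

The energy remains, and it needs its convention stated: what follows is electronic energy at ωB97M-V/def2-TZVP on geometries from B3LYP-D3(BJ)/def2-SVP in the gas phase wherever nothing else is named, with each barrier counted from the minimum at the reactant end of the path. Where do the products lie? The step ends with a reaction energy in electronic energy between the minima at the two ends of the path at ωB97M-V/def2-TZVP//B3LYP-D3(BJ)/def2-SVP in the gas phase that comes to 18.2 kcal/mol. How high is the saddle point? The climb comes out as a barrier in electronic energy above the minimum at the reactant end of the path at ωB97M-V/def2-TZVP//B3LYP-D3(BJ)/def2-SVP in the gas phase that comes to 46.9 kcal/mol. Set against this number, the blind forecast of 33.0 kcal/mol for the barrier in electronic energy above the minimum at the reactant end of the path at ωB97M-V/def2-TZVP//B3LYP-D3(BJ)/def2-SVP in the gas phase came out 13.9 kcal/mol too low.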